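`[CH:4]#[N+:5][CH2-:3].FC(F)(F)[C:9]#[N:7]>>FC(F)(F)[C:9]1=[N:7][CH2:3][N:5]=[CH:4]1`

`c1ccc([C:4]#[N+:5][CH2-:3])cc1.FC(F)(F)[C:9]#[N:7]>>FC(F)(F)[C:9]1=[N:7][CH2:3][N:5]=[C:4]1c1ccccc1`

One class holds both reactions shown: taken from left to right as drawn, either one is a 1,3-dipolar cycloaddition of a nitrile ylide to a cyano group.

Both reactions use one and the same partner, the nitrile `[N:7]#[C:9]C(F)(F)F`, with C9 triple-bonded to N7 and a trifluoromethyl group on C9. It stands on the left-hand side of each reaction beside a nitrile ylide, a three-atom chain of C4, N5 and C3 with a methylene end at C3. As drawn, the ylide has a positive charge on N5 and a negative charge on C3. On the right-hand side stands one molecule, a five-membered ring of C9, N7, C3, N5 and C4, with no formal charges. Two bonds are new there: C4-C9 and C3-N7. No drawn bond breaks. C9-N7 is triple on the left and double in the ring, and the carbon-nitrogen triple bond of the ylide also appears as a double bond in the ring.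

The one change between the reactions is the group on C4. The hydrogen member carries a hydrogen atom there, and the phenyl member a phenyl ring joined directly to C4. On each side this group stands directly on an atom whose bonds change. On the left, C4 is the carbon end of the ylide, across the chain from the methylene end. On the right, C4 is a ring carbon, bonded to C9 and double-bonded to N5.

Structures are not part of the comparison: reactants and products are those of B3LYP-D3(BJ)/def2-SVP, and so are the harmonic frequencies; a difference of 1.0 kcal/mol or less is too close to call; above that, the lower reaction energy is the more negative or less positive one; a reaction energy is, for both members, the difference between the separate, relaxed molecules of the two sides, left-hand side subtracted from right-hand side; the four reaction energies are computed at B3LYP-D3(BJ)/def2-SVP for the gas phase; free energy is meant at 298.15 K, with each molecule as an ideal gas at 1 atm; both reactions join two molecules into one; the entropy lost with the free motion of two molecules enters only the free energy, with a plus sign.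

In electronic energy the hydrogen member shows a reaction energy of -70.2 kcal/mol, the phenyl member one of -70.6 kcal/mol; with a difference of 0.4 kcal/mol no lower member is named.

The hydrogen member's reaction energy in free energy amounts to -53.2 kcal/mol, the phenyl member's to -51.5 kcal/mol; the two differ by 1.7 kcal/mol, with the hydrogen member the lower.

The difference, the phenyl member's reaction energy less the hydrogen member's, is itself a reaction energy: that of a formal exchange, the phenyl member's reaction run forwards and the hydrogen member's run backwards.

The step from electronic energy to free energy changes the reaction energy of the hydrogen member by +17.0 kcal/mol and that of the phenyl member by +19.1 kcal/mol; with its sign, the difference is -0.4 kcal/mol before and +1.7 kcal/mol after the change, 2.1 kcal/mol apart.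

The count for this class covers 38 pairs built from 30 reactions: the median sizes are 18.7 kcal/mol for the shift of a reaction energy and 0.7 kcal/mol for the change of a difference; in eight pairs out of ten the change stays at 1.4 kcal/mol or less; of 27 pairs with a lower member in electronic energy, that member is still the lower in free energy in 24, the other one in 1, and the call is too close in 2; the pairs counted for the class include this pair.

Looking ahead to the next pair of this class, the difference in electronic energy is kept as the estimate in free energy, with 1.4 kcal/mol either way covering eight cases out of ten; of the 27 ranked pairs the ranking survives in 24; for a single reaction energy the median shift is 18.7 kcal/mol: at least twice a difference's 0.7 kcal/mol; the counts compare one setting with the other and give no verdict on the harmonic treatment.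

This pair: a change of 2.1 kcal/mol in the difference, outside the 1.4 kcal/mol that covers eight pairs in ten; and a ranking is possible in free energy (the hydrogen member lower) but not in electronic energy.

How often such an estimate holds was counted on some computed cases of the class; for further cases it may hold less often.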